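`C[CH:1]=[N+:9]=[N-:6].CC(C)N(C)[C:3]#[N:2]`

On the diazo side, the carbon C1 carries a methyl group and one hydrogen. It is double-bonded to N9, the positively charged middle nitrogen, and N9 is bound to the negatively charged end nitrogen N6. On the nitrile side, C3 is triple-bonded to N2 and carries an amino nitrogen with a methyl group and an isopropyl group on it. The step as drawn is `C[CH:1]=[N+:9]=[N-:6].CC(C)N(C)[C:3]#[N:2]>>CC(C)N(C)[C:3]1=[N:2][N:6]=[N:9][C@@H:1]1C`. The step drawn here, read from left to right, is a 1,3-dipolar cycloaddition of a diazo compound to a nitrile. Two bonds form between the molecules: C1-C3 and N6-N2. C1-N9 drops to a single bond, and C3-N2, the triple bond of the nitrile, is a double bond in the product. What is new in the product is a five-membered ring of two carbons and three nitrogens, with no formal charges left on it. C1 is now a stereocentre in that ring, bearing its methyl group and hydrogen between N9 and C3, while C3 bears the amino group. On geometries from B3LYP-D3(BJ)/def2-SVP throughout: electronic energies in the gas phase, with barriers from the separated molecules. +3.0 kcal/mol: by so much this step's barrier moves from B3LYP-D3(BJ)/def2-SVP, 16.7 kcal/mol, to ωB97M-V/def2-TZVP, 19.7 kcal/mol. Of its class 55 steps are computed alike: for them that move has a median of +3.6 kcal/mol, and eight of ten lie between +2.9 kcal/mol and +7.6 kcal/mol: this step lies inside that span. The class's median move, +3.6 kcal/mol, is smaller than the allowance, so it is the allowance that counts; take the barrier at B3LYP-D3(BJ)/def2-SVP of a next step computed alike and add the median of its class; the barrier at ωB97M-V/def2-TZVP should lie within 4.0 kcal/mol of that: in the class itself that held for eight of ten or more of the steps. Taken as it is, this step's barrier at B3LYP-D3(BJ)/def2-SVP misses the one at ωB97M-V/def2-TZVP by 3.0 kcal/mol; adding the median gives 20.3 kcal/mol and leaves 0.6 kcal/mol: within the allowance. This step belongs to the 55 steps counted.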